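`C[C:8](C)=[S+:1][O-:7].Fc1c(F)c(F)c([C:9]#[CH:6])c(F)c1F>>C[C:8]1(C)[S:1][O:7][C:9](c2c(F)c(F)c(F)c(F)c2F)=[CH:6]1`

`C[C:8](C)=[S+:1][O-:7].FC(F)(F)c1ccc([C:9]#[CH:6])cc1>>C[C:8]1(C)[S:1][O:7][C:9](c2ccc(C(F)(F)F)cc2)=[CH:6]1`

Read from left to right, both reactions drawn here are of one class: each is a 1,3-dipolar cycloaddition of a sulfine (a thiocarbonyl oxide) to an alkyne.

Both reactions start from one and the same sulfine. Its carbon, C8, carries two methyl groups and is double-bonded to S1, and S1 in turn carries O7. As drawn, S1 has the positive formal charge and O7 the negative one. Both reactions also use a terminal alkyne: C6 is the end carbon with its hydrogen, and C9 is the inner carbon, which carries a benzene ring.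

The bond changes are alike in the two members. The new bonds are C8-C6 and O7-C9. C8-S1 drops to a single bond, and C6-C9, triple in the alkyne, drops to a double bond. As drawn, no bond breaks, and the formal charges are gone from the products.

The one change is the ring on C9. In the pentafluorophenyl member, every ring carbon other than the one bonded to C9 bears fluorine, five fluorines in all. In the 4-(trifluoromethyl)phenyl member, the ring has four hydrogens and a trifluoromethyl group on the carbon opposite the alkyne. In both members the ring is bonded directly to C9, an atom that takes on a new bond. The fluorines and the trifluoromethyl group are attached to that ring, one atom or more away from C9 itself.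

Each product is a five-membered ring running C8, S1, O7, C9, C6 and back to C8. C8 keeps both methyl groups, C6 its hydrogen and C9 its ring.

Which barrier is the lower is said only for gaps over 1.0 kcal/mol; the kind of energy and the medium stay the same throughout: electronic energy, in the gas phase; a barrier means, for both members, the height above the separated molecules; no structure is optimised anew for either level: the geometries are those of B3LYP-D3(BJ)/def2-SVP.

The barriers at M06-2X/def2-TZVP are 22.5 kcal/mol for the pentafluorophenyl member and 23.6 kcal/mol for the 4-(trifluoromethyl)phenyl member; between the two lies a gap of 1.1 kcal/mol, the pentafluorophenyl member being the lower.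

At ωB97M-V/def2-TZVP the calculation gives 22.1 kcal/mol for the pentafluorophenyl member and 23.3 kcal/mol for the 4-(trifluoromethyl)phenyl member; the pentafluorophenyl member's is the lower by 1.2 kcal/mol.

Set against M06-2X/def2-TZVP, ωB97M-V/def2-TZVP moves the pentafluorophenyl member's barrier by -0.4 kcal/mol and the 4-(trifluoromethyl)phenyl member's by -0.3 kcal/mol; the gap between the two, counted as the 4-(trifluoromethyl)phenyl member's barrier less the pentafluorophenyl member's, changes from +1.1 kcal/mol to +1.2 kcal/mol, by 0.1 kcal/mol.

Across 566 counted pairs of 461 reactions in this class, a gap moves by 0.2 kcal/mol in the median where a barrier moves by 0.6 kcal/mol (sizes alone), and by 0.5 kcal/mol or less in eight pairs of ten; where the gap is called at M06-2X/def2-TZVP, in 259 pairs, the order holds at ωB97M-V/def2-TZVP in 251, turns in none and is too close to call in 8; the count holds this pair too.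

If a further pair of this class is in question, the estimate of the gap at ωB97M-V/def2-TZVP is the gap at M06-2X/def2-TZVP, to within 0.5 kcal/mol in eight cases of ten; against a gap's 0.2 kcal/mol, a barrier's own median move is 0.6 kcal/mol: twice as much or more; what is counted is how the change of level carries through a pair, not the error of either level.

This pair's gap moves by 0.1 kcal/mol, within the 0.5 kcal/mol that eight of ten keep; the order of the two holds, with the pentafluorophenyl member the lower at M06-2X/def2-TZVP as at ωB97M-V/def2-TZVP.

How often such an estimate holds was counted on some computed cases of the class; for further cases it may hold less often.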